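`COC(=O)c1cc[c:7]([O:1]/[CH:2]=[N:8]/C)nc1>>COC(=O)c1cc[c:7]([N:8](C)[CH:2]=[O:1])nc1`

`C/[N:8]=[CH:2]/[O:1][c:7]1ccccn1>>C[N:8]([CH:2]=[O:1])[c:7]1ccccn1`

Read from left to right, both reactions drawn here are of one class: each is a Chapman rearrangement.

One group separates the two structures: the methoxycarbonyl member carries a methyl ester on the pyridine ring, at the carbon where the hydrogen member carries a hydrogen atom. Each reactant is a pyridine with an imidate chain on C7, the ring carbon next to the ring nitrogen. In that chain, O1 links C7 to C2, a carbon bearing one hydrogen, and C2 is double-bonded to N8, which carries a methyl group. In both reactions C7-N8 forms and C7-O1 breaks, so the nitrogen of the chain takes the place of its oxygen on the ring carbon. In the drawing, O1-C2 rises to a double bond and C2-N8 drops to a single bond. The ester stands on none of these atoms and next to none of them: its ring carbon lies opposite C7 in the six-membered ring, with two ring atoms between them on either side. Each product is a formamide: N8 bears the ring at C7, its methyl group and C2, and O1 is the carbonyl oxygen on C2.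

At 1.0 kcal/mol or less a gap counts as too close to call; each structure is the one optimised in the gas phase, and the solvent model is laid on it by a single point; the barriers are told in electronic energy, all of them at B3LYP-D3(BJ)/def2-SVP; both members' barriers are counted from the reactant at its lowest located minimum.

In the gas phase one finds a barrier of 37.4 kcal/mol for the methoxycarbonyl member and of 40.0 kcal/mol for the hydrogen member, a gap of 2.6 kcal/mol with the methoxycarbonyl member as the lower.

In a conductor-like polarizable continuum model of toluene the calculation gives 35.5 kcal/mol for the methoxycarbonyl member and 38.8 kcal/mol for the hydrogen member; the gap is 3.3 kcal/mol, and the lower barrier is the methoxycarbonyl member's.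

With the change of medium the methoxycarbonyl member's barrier moves by -1.9 kcal/mol and the hydrogen member's by -1.2 kcal/mol; taken as the hydrogen member's barrier less the methoxycarbonyl member's, the gap is +2.6 kcal/mol in the gas phase and +3.3 kcal/mol in the conductor-like model of toluene, a move of 0.7 kcal/mol.

Across 178 counted pairs of 132 reactions in this class, by size, the median move is 1.1 kcal/mol for a barrier and 0.4 kcal/mol for a gap, and eight gaps of ten move by 0.8 kcal/mol or less; of the 99 pairs whose gap is called in the gas phase, the order is kept in the conductor-like model of toluene by 85, turned round by none and too close to call for 14; this pair is among those counted.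

As for a further pair of this class, the gap in the conductor-like model of toluene is estimated as the gap in the gas phase, plus or minus 0.8 kcal/mol in eight cases of ten; the barriers themselves move at least twice as far: 1.1 kcal/mol in the median against 0.4 kcal/mol; how true the continuum model is lies outside these numbers.

For this pair the gap's move is 0.7 kcal/mol: within the 0.8 kcal/mol of eight in ten; the methoxycarbonyl member has the lower barrier in the gas phase and in the conductor-like model of toluene alike: the order holds.

How often such an estimate holds was counted on some computed cases of the class; for further cases it may hold less often.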